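The forecaster thought of the terminal peroxide oxygen and the double bond before anything else. The step as drawn is `C/[CH:8]=[CH:10]\CC#N.C[C:3](=[O:2])[O:4][OH:6]>>C[C@@H:8]1[C@H:10](CC#N)[O:6]1.C[C:3]([OH:2])=[O:4]`. The step drawn here, read from left to right, is an epoxidation of an alkene by a peracid (the Prilezhaev reaction). Partner A is `C/[CH:8]=[CH:10]\CC#N`, which bears C8 and C10, and partner B is `C[C:3](=[O:2])[O:4][OH:6]`, which bears O2, C3, O4, H6 and O6. C8 carries a methyl group and C10 a cyanomethyl group, and the double bond between them is drawn cis. O6 is the terminal peroxide oxygen, bonded to O4 and to H6, and O4 is bonded to C3, which also bears the carbonyl oxygen O2. Three bonds form, C8-O6, C10-O6 and H6-O2, and two break, O6-H6 and O6-O4. C8-C10 drops to a single bond, C3-O2 drops to a single bond and O4-C3 rises to a double bond.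

The forecaster reasoned that the terminal oxygen should pass to both alkene carbons at once while its hydrogen moved to the carbonyl oxygen. The forecaster argued that alkyl groups on both carbons should make the double bond a reasonably good nucleophile toward an electrophilic oxygen, and that this should keep the barrier down. The cyano group should drain a little electron density from the double bond by induction, and that pull should raise the barrier slightly. From these two effects the forecaster inferred a single figure for the barrier.

The forecaster expected long forming bonds at the transition state, with C8-O6 a touch longer than C10-O6 because positive character should develop preferentially at C8. The hydrogen migration should lag behind the oxygen transfer, so H6 should stay mostly bound to O6 and its contact to O2 should remain open. The forecaster concluded that the transition state should lie early, with the forming carbon-oxygen bonds still far from their final length and the oxygen-oxygen bond only modestly stretched.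

For the energies that now enter, unless something else is named, an energy here is an electronic energy at ωB97M-V/def2-TZVP on geometries from B3LYP-D3(BJ)/def2-SVP in the gas phase and a barrier is counted from the separated molecules. The step as a whole comes with a -52.0 kcal/mol reaction energy between the separate, relaxed molecules of the two sides, in electronic energy at ωB97M-V/def2-TZVP//B3LYP-D3(BJ)/def2-SVP in the gas phase. For the climb itself the calculation gives a barrier of 24.1 kcal/mol above the separated molecules, in electronic energy at ωB97M-V/def2-TZVP//B3LYP-D3(BJ)/def2-SVP in the gas phase. The blind forecast of 17.0 kcal/mol for the barrier in electronic energy above the separated molecules at ωB97M-V/def2-TZVP//B3LYP-D3(BJ)/def2-SVP in the gas phase was 7.1 kcal/mol too low.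

The geometry of the saddle point comes next, beginning at the methyl-bearing carbon. The optimised structure has C8-O6 measuring 2.21 Å at the transition state. The forecast of 2.08 Å for C8-O6 was 0.13 Å too short, which counts as a hit. Its companion on the carbon with the cyanomethyl group shows C10-O6 measuring 1.97 Å. For comparison, the path ends with C8-O6 measuring 1.45 Å at the product end of the path and C10-O6 measuring 1.43 Å. The migrating hydrogen has its new contact at the saddle point in H6-O2 measuring 1.58 Å at the transition state. The forecast of 1.45 Å for H6-O2 was 0.13 Å too short.

The two bonds that must break start from O6-H6 measuring 0.99 Å at the reactant end of the path and O6-O4 measuring 1.43 Å. At the saddle point they appear as O6-H6 measuring 1.02 Å at the transition state and O6-O4 measuring 1.85 Å.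

Lengths of different bonds need a common measure, and here that measure is the bond order: the charges are IAO charges and the bond orders are of Wiberg's kind, in the IAO basis, at B3LYP-D3(BJ)/def2-SVP. The two contacts to the alkene carbons carry a bond order of 0.26 for C8-O6 at the transition state and a bond order of 0.36 for C10-O6. C8-O6 stands at 28% of its change in bond order, and C10-O6 stands at 38% of its change in bond order. On the hydrogen's side, H6-O2 stands at 16% of its change in bond order, and O6-H6 stands at 12% of its change in bond order. Along the path H6-O2 and O6-H6 change together. The peroxide link carries a bond order of 0.51 for O6-O4 at the transition state, and O6-O4 stands at 48% of its change in bond order. Set against the bond from O6 to its hydrogen, at the transition state, O6-H6 is less advanced than O6-O4. Between the molecules, partner A has given up 0.33 e of charge at the transition state, and partner B has taken up 0.33 e of charge at the transition state. Along the path the bonds change in one stage. The several forming and breaking bonds have made 29% of their change in bond order on average at the transition state. The blind forecast that the transition state would be early holds: this is an early transition state.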